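`N[C:1](O)=[O:2].C=[CH:3][N:8](C)C`

Student: In this step between carbamic acid and an enamine, which bonds change, and what does the barrier come to?

Tutor: Start with the groups at the reacting atoms. In carbamic acid the carbonyl carbon C1 bears an amino group and a hydroxyl group besides its carbonyl oxygen O2, and in the enamine, dimethylvinylamine, the nitrogen N8 bears two methyl groups and sits on the vinyl carbon C3. Drawn with labels, the reaction is `N[C:1](O)=[O:2].C=[CH:3][N:8](C)C>>C=[CH:3][O:2][C@:1](N)(O)[N:8](C)C`. The bonds that change in this step: a carbon-nitrogen bond forms, a carbon-oxygen bond forms, a carbon-nitrogen bond breaks and a carbon-oxygen double bond becomes a single bond; the members of its class, steps that start from two molecules, drawn from a public data set and recomputed here, share this pattern. For the class it counts which bonds change and which of them share an atom, nothing else in the molecules; no member has more than 10 non-hydrogen atoms.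

Now take those changes atom by atom. C3 carries one hydrogen and is double-bonded to a terminal methylene carbon, and its third bond, to N8, is the one that breaks. That nitrogen has a new partner in C1, through the new bond N8-C1. O2 is the atom that joins C3, and C3-O2 forms in the same step, while C1-O2 drops to a single bond. The reacting atoms C1, O2, C3 and N8 form a ring of four atoms at the saddle point. What is new in the product is an oxygen bridge between C3 and C1, through O2, and a dimethylamino group on C1. C3 now bears O2 in place of N8, and C1, a stereocentre as drawn, bears four single bonds, to the amino nitrogen, the hydroxyl oxygen, O2 and N8.

One level throughout, B3LYP-D3(BJ)/def2-SVP, geometries and harmonic frequencies included; 298.15 K, ideal gases at 1 atm each; in this class two molecules meet at the saddle point; each barrier is taken from the separated molecules. Three terms lead from the electronic barrier to the free energy of activation: zero-point energy, thermal enthalpy, and minus the temperature times the entropy, each as a change. In free energy the barrier of this step reads 79.5 kcal/mol, in electronic energy 65.1 kcal/mol: they differ by the correction, +14.4 kcal/mol. The entropy term alone comes to +14.7 kcal/mol: at the saddle point two molecules move as one unit, and free motion has turned into vibration. Four in five of 120 counted steps of the class show a correction from +11.8 kcal/mol to +15.4 kcal/mol, median +14.0 kcal/mol; this step's correction lies inside that range. For a further step of the class: its electronic barrier plus 14.0 kcal/mol, margin 2.2 kcal/mol: enough in at least four of five counted steps. The rule's answer for this step is 79.1 kcal/mol, the calculated barrier 79.5 kcal/mol; they part by 0.4 kcal/mol: inside the margin.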